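`CC[N:2]([CH2:4][NH:1]N)[CH2:6]C`

A ring of four reacting atoms at the saddle point, N1, C4, N2 and C6, holds every bond that changes in `CC[N:2]([CH2:4][NH:1]N)[CH2:6]C>>CC[N:2]=[CH2:4].C[CH2:6][NH:1]N`. In this step a carbon-nitrogen bond forms, two carbon-nitrogen bonds break and a carbon-nitrogen single bond becomes a double bond; the steps of its class, steps that start from one molecule, taken from a public data set and computed anew, all share this pattern of bonds between the same elements. In the steps of one class the same bonds change and the same ones share an atom; the members have at most 10 non-hydrogen atoms.

What is the reactant? It is one open-chain molecule with three nitrogen atoms. N2 is a tertiary amine nitrogen, bonded to C4 and to two ethyl groups. These two groups are drawn alike, and the label singles out one of them: C6 is its methylene carbon, bearing a methyl group and two hydrogens. C4 is a methylene carbon set between N2 and N1. N1 bears one hydrogen and a terminal amino group. No atom carries a formal charge.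

Which bonds change between these atoms? N1-C6 forms. C6-N2 breaks, and N1-C4 breaks in the same step. C4-N2 rises to a double bond.

What stands at the product end? Two separate molecules. One holds the new double bond C4-N2: C4 is now a methylene end bearing two hydrogens, and N2 bears a single ethyl group. The other holds the new bond N1-C6: N1 now bears the ethyl group built from C6 and its methyl group, along with its hydrogen and the terminal amino group.

In this class one molecule passes through the saddle point; its barriers here are measured from the minimum at the reactant end of the path, at B3LYP-D3(BJ)/def2-SVP, on that level's own geometries and harmonic frequencies, the gas ideal at 1 atm, 298.15 K. To reach a free energy of activation the electronic barrier is corrected for zero-point energy, for thermal enthalpy and, through minus the temperature times its change, for entropy. This step's barrier: 79.0 kcal/mol in electronic energy, 75.9 kcal/mol in free energy; the correction is -3.1 kcal/mol. Among 156 steps of this class the correction runs from -3.6 kcal/mol to -0.6 kcal/mol in four cases of five, with -1.9 kcal/mol as its median; the step told here lies inside that range. On a further step of the class take 1.9 kcal/mol off the electronic barrier and keep a margin of 1.7 kcal/mol: that held in at least four of five counted steps. Here: 79.0 kcal/mol less 1.9 kcal/mol leaves 77.1 kcal/mol, against 75.9 kcal/mol computed: 1.2 kcal/mol apart, inside the margin.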